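How high is the barrier of this step, when one saddle point seems to carry several numbers?

Start with the drawing, `N#Cc1cccc([N:2]=[N+:8]=[N-:5])c1.C[C:4](C=O)=[CH2:9]>>C[C@@:4]1(C=O)[N:5]=[N:8][N:2](c2cccc(C#N)c2)[CH2:9]1`, and read the groups around the reacting atoms. N2 carries the benzene ring with its cyano group, N8 is the middle nitrogen of the azide, and N5 is its open end. On the other molecule C9 is a bare methylene end, while C4 bears a methyl group and the aldehyde group. As drawn, from left to right, this step is a 1,3-dipolar cycloaddition of an azide to an alkene. N2-C9 forms, N5-C4 forms, and a five-membered ring closes around them. C9-C4 and N2-N8 each drop to a single bond. At the saddle point the reacting atoms form a ring of five atoms. The shape there is s-cis: the oxygen of the carbonyl group on C4 lies on the same side of its bond to C4 as the double bond C9-C4.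

What might one look for from the structures alone? The forecaster mistakenly reasoned that this pairing of atoms ran in the less favoured electronic sense, though joining the azide's nucleophilic end N2 to the alkene's electrophilic end C9 is the favoured one. It argued that the new bond at C4 would reach a fully substituted centre at some cost. The forecaster judged that neither partner would be a strong one, and it expected a barrier pushed up by all of this. The forecaster expected the step to release energy since two new single bonds would replace the pi bonding of the alkene and the azide. It thought the lost conjugation between alkene and aldehyde would trim that gain. It reasoned that the fully substituted ring carbon would trim it too.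

Now for a number, and first for what it counts. Unless something else is named, an energy here is an electronic energy at ωB97M-V/def2-TZVP on geometries from B3LYP-D3(BJ)/def2-SVP in the gas phase and a barrier is counted from the separated molecules. On that footing the calculation gives a 20.1 kcal/mol barrier in electronic energy above the separated molecules at ωB97M-V/def2-TZVP//B3LYP-D3(BJ)/def2-SVP in the gas phase. The blind forecast of 21.0 kcal/mol for the barrier in electronic energy above the separated molecules at ωB97M-V/def2-TZVP//B3LYP-D3(BJ)/def2-SVP in the gas phase lies 0.9 kcal/mol over the calculated value and counts as a hit.

So far the zero has been the two molecules apart. Let the two partners meet, and the calculation reports a 22.0 kcal/mol barrier in electronic energy above the complex of the two partners at ωB97M-V/def2-TZVP//B3LYP-D3(BJ)/def2-SVP in the gas phase. The two zeros can also be set side by side: counted from the complex of the two partners the barrier in electronic energy at B3LYP-D3(BJ)/def2-SVP in the gas phase is 4.5 kcal/mol higher than counted from the separated molecules. The depth of the complex is no sharp number here: in a double-zeta basis close partners borrow each other's basis functions, and that lowers both the complex and the transition state by a few kcal/mol against the separated molecules.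

Next, keep every structure and change the level. One set of structures, the saddle point and the minima on both sides as optimised at B3LYP-D3(BJ)/def2-SVP, gives a barrier in electronic energy above the separated molecules in the gas phase of 13.8 kcal/mol at B3LYP-D3(BJ)/def2-SVP, 17.9 kcal/mol at B3LYP-D3(BJ)/def2-TZVP, 17.1 kcal/mol at PBE0-D3(BJ)/def2-TZVP, 22.0 kcal/mol at ωB97X-D/def2-TZVP and 20.1 kcal/mol at ωB97M-V/def2-TZVP. Each shift can also be read against the level of the geometry. For the first pairing, from B3LYP-D3(BJ)/def2-SVP to B3LYP-D3(BJ)/def2-TZVP//B3LYP-D3(BJ)/def2-SVP the barrier, counted from the separated molecules, rises by 4.1 kcal/mol; both barriers are in electronic energy in the gas phase. For the second, from B3LYP-D3(BJ)/def2-SVP to PBE0-D3(BJ)/def2-TZVP//B3LYP-D3(BJ)/def2-SVP the barrier, counted from the separated molecules, rises by 3.3 kcal/mol; both barriers are in electronic energy in the gas phase. For the third, from B3LYP-D3(BJ)/def2-SVP to ωB97X-D/def2-TZVP//B3LYP-D3(BJ)/def2-SVP the barrier, counted from the separated molecules, rises by 8.2 kcal/mol; both barriers are in electronic energy in the gas phase.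

Where does the step lead? The path ends with a reaction energy that comes to -25.7 kcal/mol in electronic energy between the minima at the two ends of the path at ωB97M-V/def2-TZVP//B3LYP-D3(BJ)/def2-SVP in the gas phase. The geometry's own level shows a reaction energy that comes to -20.2 kcal/mol in electronic energy between the minima at the two ends of the path at B3LYP-D3(BJ)/def2-SVP in the gas phase. The two sides show a reaction energy that comes to -27.9 kcal/mol in electronic energy between the separate, relaxed molecules of the two sides at ωB97M-V/def2-TZVP//B3LYP-D3(BJ)/def2-SVP in the gas phase. The blind forecast of -27.0 kcal/mol for the reaction energy in electronic energy between the separate, relaxed molecules of the two sides at ωB97M-V/def2-TZVP//B3LYP-D3(BJ)/def2-SVP in the gas phase lies 0.9 kcal/mol over the calculated value and counts as a hit.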